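`CN(C)C(=O)[C@@H:3](C)[C:4](=O)[N:8]=[N+:5]=[N-:7]`

How high is the barrier when this azide gives up its nitrogen, and how much does that number depend on the level of theory?

One bond has to form, C3-N8, and two have to break, C3-C4 and N8-N5. Let us read them off the reactant, `CN(C)C(=O)[C@@H:3](C)[C:4](=O)[N:8]=[N+:5]=[N-:7]`. C3 bears a hydrogen, a methyl group and the dimethylamide group, and it is also joined to the carbonyl carbon C4. C4 carries the azide chain N8, N5, N7. In the product C3 is bonded to N8, and C4-N8 rises to a double bond. N5 and N7 leave as `[N:5]#[N:7]`, where N5-N7 is a triple bond. What stays behind is `C[C@@H](N=C=O)C(=O)N(C)C`.

The step drawn here, read from left to right, is a Curtius rearrangement.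

The saddle point and the minima on both sides were optimised at B3LYP-D3(BJ)/def2-SVP. Every other level here is a single point on those geometries. That leaves three questions for us to take in turn. How high is the saddle point above the reactant? What do the other levels give for it? And how large is each shift?

We need a convention for the energies now. Unless something else is named, an energy here is an electronic energy at B3LYP-D3(BJ)/def2-SVP in the gas phase, and a barrier is counted from the reactant at its lowest located minimum. At the level of the geometries, the step has a barrier of 34.7 kcal/mol in electronic energy above the reactant at its lowest located minimum at B3LYP-D3(BJ)/def2-SVP in the gas phase. With the first of the other levels, the calculation arrives at a barrier of 34.6 kcal/mol in electronic energy above the reactant at its lowest located minimum at PBE0-D3(BJ)/def2-TZVP//B3LYP-D3(BJ)/def2-SVP in the gas phase. The second of the other levels yields a barrier of 31.6 kcal/mol in electronic energy above the reactant at its lowest located minimum at ωB97X-D/6-311+G(d,p)//B3LYP-D3(BJ)/def2-SVP in the gas phase.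

Now compare the two ends of the step, the azide on one side and the separate `C[C@@H](N=C=O)C(=O)N(C)C` and `N#N` on the other. The level of the geometries puts a -45.1 kcal/mol reaction energy in electronic energy between the separate, relaxed molecules of the two sides at B3LYP-D3(BJ)/def2-SVP in the gas phase on this change. The next level in our order brings a -45.2 kcal/mol reaction energy in electronic energy between the separate, relaxed molecules of the two sides at PBE0-D3(BJ)/def2-TZVP//B3LYP-D3(BJ)/def2-SVP in the gas phase. The last one brings a -52.3 kcal/mol reaction energy in electronic energy between the separate, relaxed molecules of the two sides at ωB97X-D/6-311+G(d,p)//B3LYP-D3(BJ)/def2-SVP in the gas phase.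

Back to the saddle point, then, for the shifts, taking the levels in the same order. For the first, set against B3LYP-D3(BJ)/def2-SVP, PBE0-D3(BJ)/def2-TZVP//B3LYP-D3(BJ)/def2-SVP moves the barrier, counted from the reactant at its lowest located minimum, by 0.0 kcal/mol, which counts as about the same, both in electronic energy in the gas phase. For the second, set against B3LYP-D3(BJ)/def2-SVP, ωB97X-D/6-311+G(d,p)//B3LYP-D3(BJ)/def2-SVP lowers the barrier, counted from the reactant at its lowest located minimum, by 3.1 kcal/mol, both in electronic energy in the gas phase.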